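Student: In `C[CH2:7][C:4]#[C:1][C:3]#[N:6]>>C[CH:7]=[C:4]=[C:1]=[C:3]=[NH:6]`, a hydrogen leaves the methylene group beside the alkyne and ends on the nitrile nitrogen; on the way to the transition state, is it the nitrile nitrogen whose charge turns negative by the largest amount?

Tutor: The reactant `C[CH2:7][C:4]#[C:1][C:3]#[N:6]` is an ethyl group on an alkyne that carries a cyano group, and the product `C[CH:7]=[C:4]=[C:1]=[C:3]=[NH:6]` is a chain of cumulated double bonds ending in an imine nitrogen. As drawn, C7-H7 breaks and N6-H7 forms, within a ring of six reacting atoms at the transition state.

The IAO charges on the named atoms, at B3LYP-D3(BJ)/def2-SVP, in e, each at the reactant end of the path, at the transition state and at the product end: H7 0.16, 0.24, 0.27; C7 -0.25, -0.26, -0.19; C4 0.05, 0.10, 0.07; C1 -0.10, -0.22, -0.19; C3 0.13, 0.25, 0.20; N6 -0.21, -0.32, -0.37.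

N6 is the nitrogen of the cyano group, and C1 is the alkyne carbon bonded to the cyano carbon; on the way to the transition state N6 and C1 have become more negative by 0.11 e and 0.12 e: the two largest such shifts among the named atoms. Between these two atoms lies C3, the carbon of the cyano group, and among the named atoms C3 has become more positive by 0.12 e on the way to the transition state, more than any other. Taken together, the named atoms bear more charge, whatever its sign, at the transition state than at either end of the path.

Bond by bond, the Wiberg order (IAO basis, at B3LYP-D3(BJ)/def2-SVP) at the reactant end of the path, the transition state, the product end: N6-H7 0.01, 0.45, 0.88; C7-H7 0.92, 0.31, 0.01; C7-C4 1.08, 1.51, 1.79; C4-C1 2.64, 2.13, 1.92; C1-C3 1.19, 1.44, 1.76; C3-N6 2.75, 2.33, 2.01.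

H7 is the hydrogen that starts on the methylene carbon C7, next to the methyl group, and it is bound to the nitrogen in the product; of the bonds that form or break, C7-H7, which breaks, has come furthest at the transition state, 67% of its change in bond order, and N6-H7, which forms, least, 51%. Reactant end of the path, transition state, product end: in that order, the sum of the Wiberg orders of the changing bonds that end at one atom: N6 (N6-H7 and C3-N6): 2.76, 2.78, 2.89, the transition state's neither the lowest nor the highest of the three by as much as 0.10; C1 (C4-C1 and C1-C3): 3.83, 3.57, 3.68, the transition state's the lowest of the three; C3 (C1-C3 and C3-N6): 3.94, 3.77, 3.77, the transition state's neither the lowest nor the highest of the three by as much as 0.10.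

For this passage of H7 from carbon to nitrogen along the chain, the calculation finds a barrier in electronic energy above the minimum at the reactant end of the path at ωB97M-V/def2-TZVP//B3LYP-D3(BJ)/def2-SVP in the gas phase that comes to 91.6 kcal/mol.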